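The bond that has to be made in `c1cncc([C:1](/[CH:7]=[CH:3]\[CH:4]=[CH2:2])=[CH2:6])c1>>c1cncc([C:1]2=[CH:7][CH:3]=[CH:4][CH2:2][CH2:6]2)c1` is C2-C6, and the bonds that have to give up their double character are C2-C4, C3-C7 and C1-C6. No atom leaves the molecule, so reactant and product are isomers. Each labelled carbon also keeps the hydrogens it carries as drawn, and the whole change lies in the carbon skeleton.

Read along the reactant as drawn, the six labelled carbons form an open chain in the sequence C6, C1, C7, C3, C4, C2. Double bonds stand at C1-C6, C3-C7 and C2-C4, and single bonds at C7-C1 and C4-C3, so the chain is a conjugated triene. Its two ends, C2 and C6, are methylene carbons. The one substituent on the chain is the pyridine ring on C1, joined through the ring carbon two bonds away from the ring nitrogen. The double bond C3-C7 is drawn cis, with C1 and C4 on the same side of it, and this places the two chain ends on one side of that bond.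

Joining the ends closes a six-membered carbocycle. C2-C6 forms as the new bond. C2-C4 drops to a single bond, and so do C3-C7 and C1-C6. C4-C3 rises to a double bond, and C7-C1 rises to a double bond. The product is a cyclohexadiene in which C2 and C6 are neighbouring ring methylene carbons, and the two ring double bonds are linked through C3-C7. The pyridine ring stays on C1, which is now a ring carbon of one of those double bonds.

How high is the saddle point between these two structures?

Energies are electronic, at B3LYP-D3(BJ)/def2-SVP; the barrier is counted from the minimum at the reactant end of the path; each number in a solvent rests on single points at the gas-phase geometries and is set against the gas phase; 0.5 kcal/mol or less counts as about the same. For the closure of C2-C6, the calculation finds a barrier of 18.4 kcal/mol in the gas phase. For acetonitrile, the conductor-like model lowers the barrier by 0.4 kcal/mol; SMD lowers it by 1.0 kcal/mol: the first counts as about the same as in the gas phase. For toluene, the conductor-like model lowers the barrier by 0.2 kcal/mol; SMD lowers it by 0.8 kcal/mol: the first counts as about the same as in the gas phase. Between the two solvents in the conductor-like model the barrier differs by 0.2 kcal/mol, which counts as about the same. Charges are IAO charges. The labelled atoms are the six carbons of the open chain, C1, C2, C3, C4, C6 and C7; at them C2-C6 forms, C4-C3 and C7-C1 rise to double bonds, and C2-C4, C3-C7 and C1-C6 drop to single bonds. At the transition state the labelled atoms bear about as much charge, signs aside, as at the reactant end of the path. Of every 100 steps computed alike whose labelled atoms bear about as much charge, signs aside, at the transition state, acetonitrile in the conductor-like model lowers the barrier in 51, leaves it about the same in 33 and raises it in 16: this step is one of the 33 with about the same barrier; in SMD acetonitrile lowers this step's barrier.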